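On seeing the structures, the forecaster thought of a shift of the carboxyl group from one nitrogen to its neighbour. Let us draw it ourselves. We start from `C/[N:7]=[N:4]/[N:5](C)[C:6](=O)O` and we end at `C/[N:7]=[N+:4](\[C:6](=O)O)[N-:5]C`. In the starting molecule C6 is the carbon of the carboxyl group and it is bonded to N5, the nitrogen that also bears a methyl group. N4 is the middle nitrogen of the chain, and it is drawn with a double bond to N7. Two bonds change as drawn: N5-C6 breaks, and C6-N4 forms. In the drawn product N4 carries a formal positive charge and N5 a formal negative one. The three reacting atoms, N4, N5 and C6, make a ring of three atoms at the transition state.

Now the reasoning that came from the drawings alone. The forecaster pictured C6 bridging the two nitrogens, partly bound to both. It reasoned that the carbonyl carbon should migrate more easily than an alkyl carbon would, because an empty orbital on it could take up density from the lone pair on N5. The forecaster argued that this help should not make the climb an easy one. In the forecaster's view the middle nitrogen would resist a further substituent and a positive charge, so the charge-separated product should lie above the neutral starting molecule. The forecaster concluded that a rearrangement with such a product, through a small ring, should cost a good deal of energy. The forecaster inferred that the transition state should look like the product, because the product was expected to be the higher of the two ends. It thought that the new bond would already be fairly well made, while the old bond would be stretched but still within reach.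

We turn to the geometry of the saddle point. The calculation gives 1.58 Å for C6-N4 and 1.74 Å for N5-C6 at the transition state. For reference, the calculation gives N5-C6 measuring 1.39 Å at the reactant end of the path, and it gives C6-N4 measuring 1.48 Å at the product end of the path.

How far have the bonds changed there? A word on definitions: the charges are IAO charges and the bond orders are of Wiberg's kind, in the IAO basis, at B3LYP-D3(BJ)/def2-SVP. By the calculation, the two forming and breaking bonds have made 66% of their change in bond order on average at the transition state. At that point the calculation gives C6-N4 with a bond order of 0.62 and N5-C6 with a bond order of 0.47.

How high is the climb? Our convention: barriers are counted from the minimum at the reactant end of the path; unless something else is named they are given in electronic energy, in the gas phase, at M06-2X/def2-TZVP//B3LYP-D3(BJ)/def2-SVP. The calculation gives a barrier of 63.1 kcal/mol in electronic energy above the minimum at the reactant end of the path at M06-2X/def2-TZVP//B3LYP-D3(BJ)/def2-SVP in the gas phase. For the whole step it gives a reaction energy of 39.3 kcal/mol in electronic energy between the minima at the two ends of the path at M06-2X/def2-TZVP//B3LYP-D3(BJ)/def2-SVP in the gas phase.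

Now we go through the guesses one by one. On the height of the climb, the blind forecast of 40.0 kcal/mol for the barrier in electronic energy above the minimum at the reactant end of the path at M06-2X/def2-TZVP//B3LYP-D3(BJ)/def2-SVP in the gas phase came out 23.1 kcal/mol too low. On the forming bond, the blind forecast of 1.80 Å for C6-N4 at the transition state came out 0.22 Å too long. On the breaking bond, the forecast of 1.95 Å for N5-C6 came out 0.21 Å too long. On the position of the saddle point along the path, the blind forecast that the transition state would be late holds: the transition state is late.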